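Reading `O=C1CC[N+:6](=[CH2:1])[N-:4]1.Brc1ccc([C:9]#[CH:3])cc1>>O=C1CC[N:6]2[CH2:1][CH:3]=[C:9](c3ccc(Br)cc3)[N:4]12`, the bonds to make are C1-C3 and N4-C9, and the bonds that give up order are C1-N6 and C3-C9.

The step drawn here, read from left to right, is a 1,3-dipolar cycloaddition of an azomethine imine to an alkyne.

The azomethine imine is a five-membered ring. N4 and N6 are bonded to each other in it, and from N6 the ring runs through two methylene groups to a carbonyl carbon, which closes back onto N4. N6 carries the formal plus charge and, outside the ring, a double bond to C1, a methylene end with two hydrogens. N4 carries the formal minus charge. C1 and N4 are the two ends of the dipole, with N6 between them. The other molecule is a terminal alkyne: C3 bears one hydrogen, and C9 bears a benzene ring with a bromine para to the alkyne.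

The new bonds pair C1 with the hydrogen-bearing carbon C3, and N4 with the aryl-bearing carbon C9. C1-N6 drops to a single bond, and C3-C9 goes from a triple bond to a double bond. The product has a new five-membered ring of N6, C1, C3, C9 and N4, fused to the old ring along the bond between the two nitrogens, and it carries neither formal charge. C1 is now a methylene group between N6 and C3, C3 is an alkene carbon with its one hydrogen, C9 is an alkene carbon with the aryl group and N4, and N4 bears C9 beside the carbonyl carbon and N6.

Gas phase, electronic energies, barriers from the separated molecules; the geometries come from B3LYP-D3(BJ)/def2-SVP. +4.3 kcal/mol: by so much this step's barrier moves from B3LYP-D3(BJ)/def2-SVP, 3.0 kcal/mol, to B3LYP-D3(BJ)/def2-TZVP, 7.3 kcal/mol. The moves of 392 steps computed alike in its class have the median +4.2 kcal/mol; eight of ten are found in the span from +3.2 kcal/mol to +5.2 kcal/mol: this step lies inside that span. For a next step of this class computed alike, add the class's median to its barrier at B3LYP-D3(BJ)/def2-SVP and allow 1.0 kcal/mol either way for the barrier at B3LYP-D3(BJ)/def2-TZVP: of the steps counted, eight of ten or more bear that out. Left as they are, this step's two barriers are 4.3 kcal/mol apart; counting the median in, the sum is 7.2 kcal/mol, the distance 0.1 kcal/mol: within the allowance. This step is itself among the 392 steps counted.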